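`C[B:1](C)[C@@H:9]1[CH:7]=[CH:5][CH:8]=[C:2]1c1cc(F)cc(F)c1`

Which ring bonds change when B1-C2 is made and B1-C9 is broken in `C[B:1](C)[C@@H:9]1[CH:7]=[CH:5][CH:8]=[C:2]1c1cc(F)cc(F)c1>>C[B:1](C)[C@:2]1(c2cc(F)cc(F)c2)[CH:9]=[CH:7][CH:5]=[CH:8]1`, and what barrier does the step have?

The step drawn here, read from left to right, is a [1,5]-sigmatropic shift of a boryl group around a cyclopentadiene ring.

The bond to be made is B1-C2, and the bond to be broken is B1-C9. Boron B1 carries two methyl groups, which stay on it in both structures, and its third carbon neighbour is the ring atom that changes. The reactant `C[B:1](C)[C@@H:9]1[CH:7]=[CH:5][CH:8]=[C:2]1c1cc(F)cc(F)c1` has a five-membered carbon ring, which runs C9, C7, C5, C8, C2 and closes from C2 back to C9. C9 is the saturated ring carbon of the reactant and bears B1 and one hydrogen atom. C2 is its direct neighbour in the ring and carries a difluorophenyl group in place of a hydrogen atom, with the two fluorine atoms at the positions meta to the bond from C2. C7, C5 and C8 each bear one hydrogen atom. The ring double bonds of the reactant are C5-C7 and C2-C8, and C9-C7 and C8-C5 are single bonds. As the boron passes from C9 to C2, C9-C7 rises to a double bond and C8-C5 rises to a double bond, while C2-C8 drops to a single bond and C5-C7 drops to a single bond. In the product `C[B:1](C)[C:2]1(c2cc(F)cc(F)c2)[CH:9]=[CH:7][CH:5]=[CH:8]1`, the double bonds are the new pair C9-C7 and C8-C5, and C2 is now the saturated ring carbon, bearing B1 and the difluorophenyl group on the same atom.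

The geometries come from B3LYP-D3(BJ)/def2-SVP; the barriers, electronic energies in the gas phase, count from the reactant at its lowest located minimum. From M06-2X/def2-TZVP to ωB97M-V/def2-TZVP this step's barrier goes from 7.4 kcal/mol to 7.5 kcal/mol: by +0.1 kcal/mol. The class's own record, 38 steps computed alike: a median move of +0.7 kcal/mol, eight of ten from 0.0 kcal/mol to +0.9 kcal/mol: this step lies inside that span. For a next step of this class computed alike: add the class's median to the barrier at M06-2X/def2-TZVP and allow for 0.7 kcal/mol: in eight of ten or more of these steps the sum lay that near the barrier at ωB97M-V/def2-TZVP. For this step too the sum came within the allowance: 8.1 kcal/mol, 0.6 kcal/mol from its barrier at ωB97M-V/def2-TZVP; taken as it is, the barrier at M06-2X/def2-TZVP misses that at ωB97M-V/def2-TZVP by 0.1 kcal/mol; this step is itself among the 38 steps counted.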